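A: The forecaster could see the structures and the bonds that change. It could see no number of the calculation. The step it saw is this: `Oc1ccc2c([CH:6][C:5](=[C:1]2CC)c2ccc(O)cc2)c1.c1ccccc1S([CH:8]=[CH2:4])(=O)=O>>[CH:8]([CH2:4][C@@H:6]1c2c([C:1](=[C:5]1c1ccc(O)cc1)CC)ccc(c2)O)S(=O)(c1ccccc1)=O`

B: What can be read off that drawing?

A: In kind, the step is an attack of a carbon radical on an alkene bearing an acceptor group. The new bond is C6-C4. C6 is a ring carbon of the substrate, and C4 is the methylene end of the phenyl vinyl sulfone. C8 carries the sulfonyl group. In the product, C4-C8 is drawn as a single bond, and C8 carries the unpaired electron.

B: What did the forecaster make of the substrate?

A: It reasoned that the substrate would be a strongly stabilized radical, with its spin shared over C6, C1 and the fused benzene ring. The forecaster argued that addition would localize the spin on C8, where the sulfonyl group should offer only modest stabilization. It concluded that the step would give up nearly all of the delocalization and be only moderately exothermic or close to thermoneutral.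

B: Did it see anything that would help the addition?

A: The forecaster thought that charge transfer from a nucleophilic radical to an electrophilic alkene should stabilize the transition state. Attack at the unsubstituted terminal carbon was thought to help as well.

B: And the partners before they bond, in the gas phase?

A: The forecaster pictured them held together by stacking between their aromatic rings and by contact between a hydroxyl group and the sulfonyl oxygens. It reasoned that much of this attraction would be lost in reorganizing for bond formation, and that this loss would raise the barrier.

B: What about the forming bond?

A: It expected a stabilized radical with modest driving force to have a forming bond somewhat shorter than in the early transition states of reactive radicals.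

B: Now the calculation. How are its energies counted?

A: Counting starts at the two partners' complex, in gas-phase electronic energy. A neural network potential named OrbMol v2 supplied both energies and geometries.

B: How high is the climb?

A: The calculation finds a barrier that comes to 20.8 kcal/mol. The blind guess of 16.0 kcal/mol for the barrier lay 4.8 kcal/mol too low. The barrier is counted from one arrangement and conformer of the partners, and a lower one may exist.

B: And the energy of the product?

A: Next comes a reaction energy of 1.5 kcal/mol from start to end of the path.

B: What do the bonds around the reacting carbons look like?

A: On the vinyl carbons, the optimised structures have C4-C8 measuring 1.32 Å at the path's start, a C4-C8 distance of 1.37 Å at the transition state and a C4-C8 distance of 1.48 Å at the product end of the path. In the ring of the substrate, the computed values are a C5-C6 distance of 1.39 Å at the path's start, a C5-C6 distance of 1.45 Å in the transition structure and a C5-C6 distance of 1.52 Å at the product end of the path. Beside them stand a C1-C5 distance of 1.42 Å at the path's start, a C1-C5 distance of 1.37 Å at the saddle and a C1-C5 distance of 1.34 Å in the path's last minimum.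

B: And the new bond?

A: In the product it shows C6-C4 at 1.56 Å at the path's product end. The transition state has C6-C4 at 2.09 Å in the transition state. The forecast of 2.22 Å for C6-C4 ended up 0.13 Å too long. The potential approximates ωB97M-V/def2-TZVPD.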